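The drawn reaction is `[C@H:1]1(N(C)CCC1)COc1cc(cc(-c2ccccc2)c1)[N+](=O)[O-].c1cccc2c1C([N:3](C2=O)[O:5])=O>>O=[N+](c1cc(-c2ccccc2)cc(c1)OC[C:1]1N(CCC1)C)[O-].[OH:5][N:3]1C(=O)c2c(cccc2)C1=O`. The substrate carries a saturated five-membered ring with a methyl group on its nitrogen. A methylene arm on that ring joins through an oxygen atom to a benzene ring bearing a phenyl group and a nitro group. C1 is the ring carbon bonded to the ring nitrogen, and it bears both the arm and H1. The partner is the phthalimide oxyl, whose radical oxygen O5 sits on N3, the nitrogen between two carbonyl groups. As drawn, C1-H1 breaks and H1-O5 forms, which leaves a carbon radical at C1 and a hydroxyl group on N3.

As drawn, the step is a hydrogen atom transfer to the phthalimide N-oxyl radical.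

The forecaster had the structures, the bonds that change, the method and the questions, but no number. One would expect the phthalimide oxyl to act as an electrophilic oxygen radical. The forecaster reasoned that the nitrogen lone pair would stabilise the new radical at C1 and weaken the bond to H1. It argued that polar effects should lower the barrier, because the amine should donate charge to the oxyl and its two carbonyl groups. The forecaster judged that the five-membered ring would let the lone pair align reasonably well with the breaking bond. The forecaster argued that the aryloxy oxygen on the neighbouring methylene would offset this slightly. It also reasoned that part of the binding between the two partners would be lost at the transition state, which should raise the barrier. For the geometry, the forecaster assumed a stretched carbon-hydrogen bond at the saddle point and expected H1-O5 to be shorter than C1-H1, since an oxygen-hydrogen bond should be intrinsically shorter.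

Values are gas-phase electronic energy, measured from the complex of both partners. The neural network potential OrbMol v2 yielded the energies and structures. The potential imitates ωB97M-V with def2-TZVPD. Each electronic energy carries a correction from a small network taught on like steps at the potential's target DFT level.

How high is the climb? The computation shows an activation barrier of 15.8 kcal/mol. The blind forecast of 10.5 kcal/mol for the barrier proved 5.3 kcal/mol too low. The step as a whole carries a reaction energy that comes to 5.7 kcal/mol between the two end minima, where the products remain together as one complex. One arrangement and conformer of the partners was followed, and a lower one is not ruled out.

Next comes the geometry, beginning in the oxyl partner, where the computed structures have N3-O5 of length 1.25 Å at the path's reactant end, N3-O5 at 1.32 Å in the transition structure and N3-O5 at 1.36 Å at the product end. On the carbon side, the optimised structures have C1-H1 at 1.10 Å at the path's reactant end and C1-H1 at 1.26 Å in the transition structure. The forecast of 1.29 Å for C1-H1 proved 0.03 Å too long. For the bond to oxygen, the calculation sets H1-O5 at 1.00 Å at the end of the path beside H1-O5 of length 1.33 Å at the transition state. The forecast of 1.24 Å for H1-O5 was 0.09 Å too short. The guess that H1-O5 would be shorter than C1-H1 at the saddle point did not hold. The electronic energies contain no zero-point energy, while a hydrogen moves in this step.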